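Student: What does "the barrier" of this step mean, when one saddle point can be quoted as several different numbers?

Tutor: Begin with the drawing, `N1(C[N:5]2CCCCC2)c2c(c(Br)ccc2)C(C1=O)=O.C[CH2:1][Br:4]>>c12C(C(N(c2cccc1Br)C[N+:5]1([CH2:1]C)CCCCC1)=O)=O.[Br-:4]`. N5 is a ring nitrogen of the substrate, and its third substituent is a methylene group that joins it to another nitrogen. That other nitrogen belongs to a ring holding two neighbouring carbonyl groups, fused to a benzene ring that bears a bromine. In the bromoethane, C1 carries a methyl group and Br4. On the product side N5 bears the ethyl group and a formal positive charge, and Br4 stands alone as bromide. Between the two sides N5-C1 forms and C1-Br4 breaks.

What happens here is a substitution of halide by a tertiary amine.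

Now the questions. How high does the saddle point lie? In which kind of energy do we state that height? And which zero do we count it from?

For this step, gas-phase electronic energy is meant, counted from the separate molecules, if nothing else is said. OrbMol v2 (a neural network potential) produced both geometries and energies. On that convention the calculation yields a 28.0 kcal/mol barrier, in electronic energy, above the separated molecules. One starting conformer stands behind the barrier.

Next comes the kind of energy. In the treatment of low modes used for the free energy, each vibration's entropy lies between that of a harmonic oscillator and that of a free rotor, and the softer the vibration, the closer to the rotor, while zero-point energy and enthalpy stay harmonic. Beside the first number stands a 42.8 kcal/mol barrier, in free energy (Grimme's treatment of low modes, 1 atm and 298 K), above the separate molecules. Put as a shift, the barrier from the separated molecules goes up by 14.8 kcal/mol as free energy takes the place of electronic energy.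

Now the zero of the count. Do we measure from the two molecules apart, or from the two partners lying together in a minimum of their own? Counting from the two partners' complex instead of the isolated molecules adds 5.8 kcal/mol to the electronic barrier. The same saddle point then carries a 33.8 kcal/mol barrier, in electronic energy, above the partners' complex. With the free energy on that zero, the figure is a 35.7 kcal/mol barrier, in free energy, above the two partners' complex. The potential was trained to match ωB97M-V in def2-TZVPD.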